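A: The bonds to make and break: in `C[C:4](/[CH:1]=[C:6](/c1ccc(Br)cc1)[CH:2]=[CH2:9])=[C:7]=O>>C[C:4]1=[CH:1][C:6](c2ccc(Br)cc2)=[CH:2][CH2:9][C:7]1=O`, C7-C9 forms and none is drawn as breaking. C4-C1 and C6-C2 rise to double bonds, while C7-C4, C1-C6 and C2-C9 drop to single bonds. The product ring has six members.

B: And the second reaction?

A: It has the same skeleton and one change. The 4-bromophenyl group on C6 gives way to a trifluoroacetyl group, in `C[C:4](/[CH:1]=[C:6](/C(=O)C(F)(F)F)[CH:2]=[CH2:9])=[C:7]=O>>C[C:4]1=[CH:1][C:6](C(=O)C(F)(F)F)=[CH:2][CH2:9][C:7]1=O`.

B: Where does that put the group relative to C7-C9?

A: C6 is neither end of that new bond. C2 stands between C6 and C9, and C1 and C4 stand between C6 and C7. C6 takes on no new neighbour, but both of its ring bonds, C1-C6 and C6-C2, change their drawn order. The group therefore sits on an atom inside the reacting chain, away from the two atoms that join.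

B: Then the questions are plain. Does the barrier move when the group is swapped, and in which direction? How long is C7-C9 at each transition state? What charge sits on each end of that bond? Does the step end at a different energy?

A: Take the barrier. Energies are given in electronic energy at ωB97M-V/def2-TZVP//B3LYP-D3(BJ)/def2-SVP in the gas phase, unless something else is named, and a barrier is counted from the minimum at the reactant end of the path. Going from the 4-bromophenyl member to the trifluoroacetyl member lowers the barrier in electronic energy above the minimum at the reactant end of the path at ωB97M-V/def2-TZVP//B3LYP-D3(BJ)/def2-SVP in the gas phase by 2.1 kcal/mol, from 10.0 kcal/mol to 7.9 kcal/mol.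

B: Now the transition states. How far along is each one, and what about the bond being made?

A: Bond orders are Wiberg bond orders in the IAO basis and charges are IAO charges, at B3LYP-D3(BJ)/def2-SVP. In the calculation, the transition state is early in both members. The two members are about the same in the C7-C9 distance and the charge on C9, all at the transition state.

B: That leaves the other end of the new bond. What charge does the calculation find on the carbon that was drawn with its double bond to oxygen?

A: Here the two members can be set side by side: the charge on C7 at the transition state of the trifluoroacetyl member, 0.42 e, is more positive than that at the transition state of the 4-bromophenyl member, 0.39 e.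

B: And where does each path end, once the ring has closed?

A: For the two closed rings, the reaction energy in electronic energy between the minima at the two ends of the path at ωB97M-V/def2-TZVP//B3LYP-D3(BJ)/def2-SVP in the gas phase for the trifluoroacetyl member, -32.3 kcal/mol, is higher than that for the 4-bromophenyl member, -33.5 kcal/mol.

B: How do the barriers look with the energies of the geometry calculation itself?

A: That calculation comes to a barrier for the 4-bromophenyl member of 6.4 kcal/mol in electronic energy above the minimum at the reactant end of the path at B3LYP-D3(BJ)/def2-SVP in the gas phase. Beside it stands a barrier for the trifluoroacetyl member of 4.7 kcal/mol in electronic energy above the minimum at the reactant end of the path at B3LYP-D3(BJ)/def2-SVP in the gas phase.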